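`C[C:6](C)([C:1]#N)[C:3](=O)[NH:8]O`

Start with the ring of reacting atoms at the saddle point, four atoms in all: N8, C1, C6 and C3. The step as drawn: `C[C:6](C)([C:1]#N)[C:3](=O)[NH:8]O>>C[C:6](C)=[C:3]=O.N#[C:1][NH:8]O`. The steps of one class all share one pattern of changing bonds between the same elements; in this step a carbon-nitrogen bond forms, a carbon-carbon bond breaks, a carbon-nitrogen bond breaks and a carbon-carbon single bond becomes a double bond; the members are steps that start from one molecule, taken from two public data sets and computed anew. Membership goes by the changing bonds and by which of them share an atom, not by what else the molecule bears; the largest member has 10 non-hydrogen atoms.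

The reactant is one neutral molecule, with no formal charge on any atom as drawn. Look at C6 in the drawing: it has four carbon neighbours, namely two methyl groups, C1 and C3. C1 is the carbon of the cyano group, so beyond C6 it bears only its triple bond to the nitrile nitrogen. C3 is the carbonyl carbon of an amide. Its nitrogen, N8, bears one hydrogen and a hydroxyl group. In the reactant C1 and N8 share no bond, and the drawn path between them runs through C6 and C3.

Now the changes, all in the same step. N8-C1 forms as the new bond. C6-C1 breaks, N8-C3 breaks, and C6-C3 rises to a double bond. Two molecules result. One is the ketene `C[C:6](C)=[C:3]=O`, where C6 bears the two methyl groups and C3 bears double bonds to C6 and to oxygen. The other is `N#[C:1][NH:8]O`, where N8, with its hydrogen and hydroxyl group, now bears the cyano group through C1.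

In this class one molecule passes through the saddle point; its barriers here are measured from the minimum at the reactant end of the path, at B3LYP-D3(BJ)/def2-SVP, gas phase, on that level's own geometries and harmonic frequencies. At absolute zero the vibrations still hold energy, the zero-point energy; its change up to the saddle point corrects the electronic barrier. -2.6 kcal/mol: that is the correction of this step, whose barrier is 83.1 kcal/mol in electronic energy and 80.5 kcal/mol with zero-point energy. Counted over 387 of the class's steps, the correction has a median of -2.6 kcal/mol; the middle four fifths reach from -3.4 kcal/mol to -1.6 kcal/mol; the step told here lies inside that range. On a further step of the class take 2.6 kcal/mol off the electronic barrier and keep a margin of 1.0 kcal/mol: that held in at least four of five counted steps. Checked on this step itself: 80.5 kcal/mol from the rule, 80.5 kcal/mol from the calculation, a distance of 0.0 kcal/mol, inside the margin.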